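The nitrone `CC[N+:4](=[CH2:3])[O-:9]` has an ethyl group on N4, the middle atom of its three-atom unit C3, N4 and O9. N4 carries the formal positive charge and O9 the formal negative one, and C3 is a methylene end, double-bonded to N4. The imine `C[N:5]=[CH2:8]` has a methyl group on N5 and a methylene end, C8, double-bonded to N5. Neither of the two reacting carbons, C3 or C8, bears any group beyond its hydrogens.

The product as drawn is `CC[N:4]1[CH2:3][CH2:8][N:5](C)[O:9]1`. Its ring holds five atoms: N4, C3, C8, N5 and O9. The ethyl group stays on N4 and the methyl group stays on N5, and O9 stands between the two nitrogens. C3 remains bonded to N4, C8 remains bonded to N5, and the drawn product carries no formal charges. Two bonds form, C3-C8 and O9-N5. C3-N4 drops to a single bond, and C8-N5 drops to a single bond.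

As drawn, from left to right, this step is a 1,3-dipolar cycloaddition of a nitrone to an imine. This way round is computed here as a rival to the other one; whether partners of these two kinds take it in an experiment is not said here. The transition state computed for this way round is the exo one, with the reacting atoms in a ring of five atoms.

For all the numbers below, unless something else is named, an energy here is an electronic energy at B3LYP-D3(BJ)/def2-SVP in the gas phase, and a barrier is counted from the complex of the two partners. In the same way, bond orders are Wiberg bond orders in the IAO basis.

Each of the two new bonds, C3-C8 and O9-N5, has a length and a bond order to follow. The atoms to watch are C3 and C8 on one side, O9 and N5 on the other. How far apart do they stand near the reactant end of the stretch? At 3% of the stretch of the path in which the bonds change the electronic energy at B3LYP-D3(BJ)/def2-SVP in the gas phase is 7.0 kcal/mol above the complex of the two partners, with C3-C8 at 2.66 Å (bond order 0.06), O9-N5 at 2.59 Å (0.04).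

Where on the path does the transition state lie? The transition state lies at 52% of the stretch of the path in which the bonds change.

How high does it stand above the complex? The climb comes out as a 21.3 kcal/mol barrier in electronic energy above the complex of the two partners at B3LYP-D3(BJ)/def2-SVP in the gas phase. Beside it stands a 24.9 kcal/mol barrier in electronic energy above the complex of the two partners at ωB97M-V/def2-TZVP//B3LYP-D3(BJ)/def2-SVP in the gas phase.

How far have the two forming bonds come at that saddle point? The two forming bonds have made 46% of their change in bond order at the transition state, on average: by that measure (under 40% early, over 60% late) it is central; where it lies on the way, in per cent of the stretch, is another measure. Along the path the bonds change in one stage.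

How do C3-C8 and O9-N5 stand on the product side of the transition state? At 77% of the stretch of the path in which the bonds change the electronic energy at B3LYP-D3(BJ)/def2-SVP in the gas phase is 15.4 kcal/mol above the complex of the two partners, with C3-C8 at 1.61 Å (bond order 0.88), O9-N5 at 1.94 Å (0.58).

The point at 77% of that stretch is not the path's end: its energy stands 8.0 kcal/mol above the minimum at the product end of the path. The step carries a reaction energy in electronic energy between the minima at the two ends of the path at B3LYP-D3(BJ)/def2-SVP in the gas phase that comes to 7.4 kcal/mol.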